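Student: What happens when tert-butylamine meets this imine, how high is the barrier of the step, and what margin do I keep on the next one like it?

Tutor: Take the ring of six reacting atoms at the saddle point of this reaction: `[H]/[N:4]=[C:2](\C)CC.C[C:8](C)([NH2:7])[CH3:9]>>C[C:8](C)=[NH:7].CC[C:2](C)([NH2:4])[CH3:9]`. A carbon-carbon bond forms, a hydrogen-nitrogen bond forms, a carbon-carbon bond breaks, a hydrogen-nitrogen bond breaks, a carbon-nitrogen single bond becomes a double bond and a carbon-nitrogen double bond becomes a single bond: this step and the other members of its class, steps that start from two molecules, taken from a public data set and computed anew, share this pattern of bonds. In the steps of one class the same bonds change and the same ones share an atom; the members have at most 10 non-hydrogen atoms.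

Start with the two molecules. One is the imine of butanone, an open chain in which C2 carries a methyl group and an ethyl group and is joined by a double bond to N4; N4 bears one hydrogen of its own. The other is tert-butylamine. Its carbon C8 carries three methyl groups, one of them the labelled C9, and the amino nitrogen N7, which bears H7 and one other hydrogen. Both molecules are neutral as drawn.

Two bonds break and two form. The methyl carbon C9 changes partner: C8-C9 breaks and C9-C2 forms. The hydrogen H7 changes partner as well: N7-H7 breaks and H7-N4 forms. In the same step C8-N7 rises to a double bond and C2-N4 drops to a single bond.

The products are again two molecules. One is the imine of acetone, where C8 now bears two methyl groups and a double bond to N7. The other is tert-pentylamine, where C2 now bears an ethyl group, two methyl groups and the amino nitrogen N4, which holds the former H7 beside its other hydrogen.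

B3LYP-D3(BJ)/def2-SVP for energies, geometries and harmonic frequencies alike, ideal gases at 298.15 K and 1 atm each; in this class two molecules meet at the saddle point, and barriers count from the separated molecules. The Gibbs free energy of activation is the electronic barrier plus the changes in zero-point energy and thermal enthalpy, plus the entropy term, which is minus the temperature times the change in entropy. This step's barrier goes from 68.6 kcal/mol in electronic energy to 77.9 kcal/mol in free energy: by +9.3 kcal/mol. Two molecules become one unit at the saddle point, so free motion turns into vibration: the entropy term alone comes to +12.6 kcal/mol. Four in five of 91 counted steps of the class show a correction from +8.4 kcal/mol to +11.7 kcal/mol, median +10.5 kcal/mol; this step's correction lies inside that range. An estimate for a further step of the class: its electronic barrier and 10.5 kcal/mol on top, give or take 2.1 kcal/mol; at least four counted steps in five bear that out. Applied here the rule yields 79.1 kcal/mol, the calculation 77.9 kcal/mol; that leaves 1.2 kcal/mol, which is inside the margin. With the geometries unchanged, a better level, ωB97M-V/def2-TZVP, gives this step an electronic barrier of 80.2 kcal/mol.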